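`CO[c:3]1[n:8][n:2][cH:9][n:11][n:5]1.[CH:1]#[CH:4]`

We start with what is drawn. The six-membered ring carries four nitrogens in two adjacent pairs, N8-N2 and N5-N11, and two carbons, C3 and C9, facing each other across it. C3 bears the methoxy group and C9 bears a hydrogen. The partner is the bare alkyne, with one hydrogen on each of C1 and C4, so the two alkyne carbons are alike and the two ring carbons differ by that one group. On the board, the step reads `CO[c:3]1[n:8][n:2][cH:9][n:11][n:5]1.[CH:1]#[CH:4]>>CO[C@:3]12[N:8]=[N:2][C@H:9]([N:11]=[N:5]1)[CH:4]=[CH:1]2`.

As drawn, from left to right, this step is a Diels-Alder reaction of an azine with an alkyne.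

Two bonds form, C3-C1 and C9-C4, and C3 and C9 become the bridgeheads of a bicycle. N5-N11 rises to a double bond, and so does N8-N2, while C1-C4 drops from a triple to a double bond. The saddle point and the minima on both sides were optimised at B3LYP-D3(BJ)/def2-SVP, and every other level here is a single point on those structures. Two questions stand open. How high is the barrier at the level of the geometry? And how far does the number differ from level to level?

What follows is electronic energy at B3LYP-D3(BJ)/def2-SVP in the gas phase, with each barrier counted from the separated molecules, wherever nothing else is named. For the step as drawn, the calculation gives a barrier of 16.2 kcal/mol at B3LYP-D3(BJ)/def2-SVP in the gas phase, in electronic energy, above the separated molecules. Beside it stands a -36.4 kcal/mol reaction energy at B3LYP-D3(BJ)/def2-SVP in the gas phase, in electronic energy, between the separate, relaxed molecules of the two sides.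

Now the single points, one name after another. We start with B3LYP-D3(BJ)/def2-TZVP, which shares its functional with the level of the geometry and has another basis set. Here we find a barrier of 19.1 kcal/mol at B3LYP-D3(BJ)/def2-TZVP//B3LYP-D3(BJ)/def2-SVP in the gas phase, in electronic energy, above the separated molecules. With it goes a -31.7 kcal/mol reaction energy at B3LYP-D3(BJ)/def2-TZVP//B3LYP-D3(BJ)/def2-SVP in the gas phase, in electronic energy, between the separate, relaxed molecules of the two sides. Set against B3LYP-D3(BJ)/def2-SVP, B3LYP-D3(BJ)/def2-TZVP//B3LYP-D3(BJ)/def2-SVP raises the barrier, counted from the separated molecules, by 2.9 kcal/mol; both barriers are in electronic energy in the gas phase.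

PBE0-D3(BJ)/def2-SVP keeps the basis set of the geometry's level and has another functional. This single point yields a barrier of 12.5 kcal/mol at PBE0-D3(BJ)/def2-SVP//B3LYP-D3(BJ)/def2-SVP in the gas phase, in electronic energy, above the separated molecules. Its companion is a -45.3 kcal/mol reaction energy at PBE0-D3(BJ)/def2-SVP//B3LYP-D3(BJ)/def2-SVP in the gas phase, in electronic energy, between the separate, relaxed molecules of the two sides. Set against B3LYP-D3(BJ)/def2-SVP, PBE0-D3(BJ)/def2-SVP//B3LYP-D3(BJ)/def2-SVP lowers the barrier, counted from the separated molecules, by 3.7 kcal/mol; both barriers are in electronic energy in the gas phase.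

Then M06-2X/def2-TZVP, with the basis set of our first single point. On the board goes a barrier of 19.4 kcal/mol at M06-2X/def2-TZVP//B3LYP-D3(BJ)/def2-SVP in the gas phase, in electronic energy, above the separated molecules. Next to that we write a -33.9 kcal/mol reaction energy at M06-2X/def2-TZVP//B3LYP-D3(BJ)/def2-SVP in the gas phase, in electronic energy, between the separate, relaxed molecules of the two sides. Set against B3LYP-D3(BJ)/def2-SVP, M06-2X/def2-TZVP//B3LYP-D3(BJ)/def2-SVP raises the barrier, counted from the separated molecules, by 3.2 kcal/mol; both barriers are in electronic energy in the gas phase.

The last name brings a functional and a basis set of its own. The calculation there has a barrier of 20.8 kcal/mol at ωB97X-D/6-311+G(d,p)//B3LYP-D3(BJ)/def2-SVP in the gas phase, in electronic energy, above the separated molecules. Alongside stands a -35.9 kcal/mol reaction energy at ωB97X-D/6-311+G(d,p)//B3LYP-D3(BJ)/def2-SVP in the gas phase, in electronic energy, between the separate, relaxed molecules of the two sides. Set against B3LYP-D3(BJ)/def2-SVP, ωB97X-D/6-311+G(d,p)//B3LYP-D3(BJ)/def2-SVP raises the barrier, counted from the separated molecules, by 4.6 kcal/mol; both barriers are in electronic energy in the gas phase.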